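`CCCC[C@:3]1([Cl:1])[N:5]=[N:4]1`

At the reacting carbon C3 sit Cl1 and an unbranched butyl chain, and its other two bonds go to N4 and N5, as drawn in `CCCC[C@:3]1([Cl:1])[N:5]=[N:4]1>>CCCC[C:3][Cl:1].[N:5]#[N:4]`. The step drawn here, read from left to right, is a loss of dinitrogen from a diazirine to a carbene. The reactant `CCCC[C:3]1([Cl:1])[N:5]=[N:4]1` is a three-membered ring of one carbon and two nitrogens, with a double bond between the two nitrogens. Two bonds break, C3-N5 and C3-N4, and the ring is gone on the product side. Two separate molecules stand there. No pair of atoms that was apart on the left is bonded on the right. One product is dinitrogen, `[N:5]#[N:4]`, in which N5 and N4 are drawn with a triple bond. The other is the carbene `CCCC[C:3][Cl:1]`, where C3 has two bonds, one to Cl1 and one to the butyl chain. A reaction energy is the difference between the separate, relaxed molecules of the two sides; the two levels differ in how the energy is computed, not in the structures: the geometries are those of B3LYP-D3(BJ)/def2-SVP; all energies are electronic energies in the gas phase. This step's reaction energy is 15.3 kcal/mol at B3LYP-D3(BJ)/def2-SVP and 9.2 kcal/mol at ωB97M-V/def2-TZVP: a shift of -6.1 kcal/mol. Among the 107 steps counted for this class, shifts run from -6.8 kcal/mol to -5.3 kcal/mol in eight cases of ten, with a median of -6.2 kcal/mol; this step is among those counted and lies inside that span. With a further step of this class in hand, take 6.2 kcal/mol off the value at B3LYP-D3(BJ)/def2-SVP, and the result estimates that step's reaction energy at ωB97M-V/def2-TZVP, allowing 0.9 kcal/mol, that span's farthest reach from its median; what the margin covers is the shift's spread among the counted steps, not the error of either level. This step by the rule: 15.3 kcal/mol less 6.2 kcal/mol comes to 9.1 kcal/mol; the value computed at ωB97M-V/def2-TZVP is 9.2 kcal/mol, 0.1 kcal/mol away, inside the margin.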